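The bonds to be made and broken can be read off `C[S:7](C)=O.CC(C)[C:5](=[O:4])[O:3][OH:2]>>C[S:7](C)(=O)=[O:2].CC(C)[C:5]([OH:4])=[O:3]`: S7-O2 and H2-O4 form, while O2-H2 and O2-O3 break. O2 passes from the peroxy chain to the sulfur atom S7, and H2 passes from O2 to the carbonyl oxygen O4. At C5 the drawing changes as well: O3-C5 rises to a double bond and C5-O4 drops to a single bond.

As drawn, from left to right, this step is an oxidation of a sulfoxide to a sulfone by a peracid.

Where was the saddle point of this step found? The saddle point and the minima on both sides were optimised at B3LYP-D3(BJ)/def2-SVP. Every other level in this text is a single point on those geometries.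

What does leaving the geometry's own level do to the barrier? The energies need a common convention for this question. Barriers are counted from the separated molecules; unless something else is named they are given in electronic energy, in the gas phase, at B3LYP-D3(BJ)/def2-SVP. A different functional on the same basis set comes up next. Going from B3LYP-D3(BJ)/def2-SVP to PBE0-D3(BJ)/def2-SVP//B3LYP-D3(BJ)/def2-SVP, in electronic energy in the gas phase, raises the barrier, counted from the separated molecules, by 3.0 kcal/mol. Then comes a third functional, taken on two other basis sets, one after the other. With the first of these, going from B3LYP-D3(BJ)/def2-SVP to M06-2X/6-311+G(d,p)//B3LYP-D3(BJ)/def2-SVP, in electronic energy in the gas phase, raises the barrier, counted from the separated molecules, by 13.8 kcal/mol. The second basis set brings its own shift: going from B3LYP-D3(BJ)/def2-SVP to M06-2X/def2-TZVP//B3LYP-D3(BJ)/def2-SVP, in electronic energy in the gas phase, raises the barrier, counted from the separated molecules, by 15.0 kcal/mol.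

How high, then, is the barrier at each level? The geometry's own level comes to a barrier of 5.9 kcal/mol in electronic energy above the separated molecules at B3LYP-D3(BJ)/def2-SVP in the gas phase. In the same order of levels, the calculation next has a barrier of 8.9 kcal/mol in electronic energy above the separated molecules at PBE0-D3(BJ)/def2-SVP//B3LYP-D3(BJ)/def2-SVP in the gas phase. The third entry is a barrier of 19.7 kcal/mol in electronic energy above the separated molecules at M06-2X/6-311+G(d,p)//B3LYP-D3(BJ)/def2-SVP in the gas phase. The remaining level brings a barrier of 20.9 kcal/mol in electronic energy above the separated molecules at M06-2X/def2-TZVP//B3LYP-D3(BJ)/def2-SVP in the gas phase.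

What separates the two ends of the step, with `CS(C)=O` and `CC(C)C(=O)OO` on one side and `CS(C)(=O)=O` and `CC(C)C(=O)O` on the other? The geometry's own level has a reaction energy of -53.4 kcal/mol in electronic energy between the separate, relaxed molecules of the two sides at B3LYP-D3(BJ)/def2-SVP in the gas phase. The next level on the list has a reaction energy of -57.8 kcal/mol in electronic energy between the separate, relaxed molecules of the two sides at PBE0-D3(BJ)/def2-SVP//B3LYP-D3(BJ)/def2-SVP in the gas phase. The third entry is a reaction energy of -57.3 kcal/mol in electronic energy between the separate, relaxed molecules of the two sides at M06-2X/6-311+G(d,p)//B3LYP-D3(BJ)/def2-SVP in the gas phase. The remaining level brings a reaction energy of -70.8 kcal/mol in electronic energy between the separate, relaxed molecules of the two sides at M06-2X/def2-TZVP//B3LYP-D3(BJ)/def2-SVP in the gas phase. Outside that comparison, ωB97M-V/def2-TZVP, which benchmarks usually find more accurate, gives this step a barrier of 17.8 kcal/mol on the same geometries. ωB97M-V/def2-TZVP also gives this step a reaction energy of -71.2 kcal/mol, though there it is not clearly the better level.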